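The question is how high the barrier of the step `C/[C:3](=[CH:1]/[C:6](C(F)(F)F)=[O:2])[O:9][CH:7]=O>>C[C:3](/[CH:1]=[C:6](/C(F)(F)F)[O:2][CH:7]=O)=[O:9]` is, and what that number depends on.

In the reactant, C3 carries the methyl group and O9, while C6 carries the trifluoromethyl group and O2. C1 links C3 and C6, and the formyl carbon C7 sits on O9. In the product, C7 sits on O2. The O2-C7 bond forms and the O9-C7 bond breaks. C3-O9 rises to a double bond, as does C6-C1, while O2-C6 and C1-C3 each drop to a single bond. As drawn, from left to right, this step is a 1,5-shift of an acyl group between the two oxygens of an enol ester of a 1,3-dicarbonyl compound.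

The forecaster pictured C7 partly bonded to both oxygens at the saddle point. It expected a shift of this kind to be feasible but not fast. For the balance of the two sides, the forecaster reasoned that a carbonyl group beside the trifluoromethyl group would be destabilized. It reasoned that a carbonyl group beside the methyl group would be comfortable. The forecaster concluded that the step should run somewhat downhill.

Unless something else is named, an energy here is an electronic energy at ωB97M-V/def2-TZVP on geometries from B3LYP-D3(BJ)/def2-SVP in the gas phase, and a barrier is counted from the reactant at its lowest located minimum. For this saddle point the calculation gives a barrier of 14.3 kcal/mol in electronic energy above the reactant at its lowest located minimum at ωB97M-V/def2-TZVP//B3LYP-D3(BJ)/def2-SVP in the gas phase. On the height of this climb, the blind forecast of 28.0 kcal/mol for the barrier in electronic energy above the reactant at its lowest located minimum at ωB97M-V/def2-TZVP//B3LYP-D3(BJ)/def2-SVP in the gas phase lies 13.7 kcal/mol over the calculated value.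

Now for the two ends of the step. The calculation finds a reaction energy in electronic energy between the separate, relaxed molecules of the two sides at ωB97M-V/def2-TZVP//B3LYP-D3(BJ)/def2-SVP in the gas phase that comes to 0.2 kcal/mol. The blind forecast of -4.0 kcal/mol for the reaction energy in electronic energy between the separate, relaxed molecules of the two sides at ωB97M-V/def2-TZVP//B3LYP-D3(BJ)/def2-SVP in the gas phase lies 4.2 kcal/mol under the calculated value.

The count may also start elsewhere, and the path itself offers a zero of its own, which yields a barrier of 14.3 kcal/mol in electronic energy above the minimum at the reactant end of the path at ωB97M-V/def2-TZVP//B3LYP-D3(BJ)/def2-SVP in the gas phase.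

The remaining variable on offer is the level of theory. Keeping the structures of the saddle point and of the minima on both sides as B3LYP-D3(BJ)/def2-SVP gave them, the barrier in electronic energy above the reactant at its lowest located minimum in the gas phase is 12.4 kcal/mol at B3LYP-D3(BJ)/def2-SVP, 12.3 kcal/mol at B3LYP-D3(BJ)/def2-TZVP, 11.6 kcal/mol at PBE0-D3(BJ)/def2-TZVP, 14.7 kcal/mol at ωB97X-D/def2-TZVP and 14.3 kcal/mol at ωB97M-V/def2-TZVP. Taken one at a time, set against B3LYP-D3(BJ)/def2-SVP, B3LYP-D3(BJ)/def2-TZVP//B3LYP-D3(BJ)/def2-SVP moves the barrier, counted from the reactant at its lowest located minimum, by 0.1 kcal/mol, which counts as about the same, both in electronic energy in the gas phase. Next, set against B3LYP-D3(BJ)/def2-SVP, PBE0-D3(BJ)/def2-TZVP//B3LYP-D3(BJ)/def2-SVP moves the barrier, counted from the reactant at its lowest located minimum, by 0.8 kcal/mol, which counts as about the same, both in electronic energy in the gas phase. Finally, set against B3LYP-D3(BJ)/def2-SVP, ωB97X-D/def2-TZVP//B3LYP-D3(BJ)/def2-SVP raises the barrier, counted from the reactant at its lowest located minimum, by 2.3 kcal/mol, both in electronic energy in the gas phase.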